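`C[C:7]1(C)[C:8](=O)[O:2][C@H:1]1C(F)(F)F>>C[C:7](C)=[CH:1]C(F)(F)F.O=[C:8]=[O:2]`

`C[C:7]1(C)[C:8](=O)[O:2][C@@H:1]1c1ccncc1>>C[C:7](C)=[CH:1]c1ccncc1.O=[C:8]=[O:2]`

Read from left to right, both reactions drawn here are of one class: each is a loss of carbon dioxide from a beta-lactone ([2+2] cycloreversion to an alkene).

The trifluoromethyl member and the 4-pyridyl member share the same four-membered ring, built from the ring carbon C1, the ring oxygen O2, the carbonyl carbon C8 and the quaternary carbon C7, with the ring bonds C1-O2, O2-C8, C7-C8 and C7-C1. Two methyl groups stand on C7, C8 carries the exocyclic carbonyl oxygen, and C1 bears one hydrogen. In each member, two ring bonds break: C7-C8 and C1-O2. The other two ring bonds remain: C7-C1 rises to a double bond, and O2-C8 rises to a double bond. The one group that is changed stands on C1. In the trifluoromethyl member it is a carbon bearing three fluorine atoms; in the 4-pyridyl member it is a pyridine ring joined through the carbon opposite its nitrogen. This group sits directly on a reacting atom, as C1 loses its bond to O2 and ends up doubly bonded to C7. The products are carbon dioxide, which contains C8, O2 and the carbonyl oxygen, and an alkene with two methyl groups on C7 and, on C1, one hydrogen and the changed group.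

The geometries come from B3LYP-D3(BJ)/def2-SVP for both kinds of energy, the harmonic frequencies from the same level; the numbers compared are barriers at B3LYP-D3(BJ)/def2-SVP in the gas phase; gaps of 1.0 kcal/mol or less are left uncalled; the zero of both barriers is the reactant at its lowest located minimum; 298.15 K and 1 atm, ideal gas, are the conditions of the free energies.

The barriers in electronic energy are 44.1 kcal/mol for the trifluoromethyl member and 39.3 kcal/mol for the 4-pyridyl member; the gap is 4.8 kcal/mol, and the lower barrier is the 4-pyridyl member's.

The trifluoromethyl member comes to a barrier of 40.9 kcal/mol in free energy, the 4-pyridyl member to one of 36.0 kcal/mol, a gap of 4.9 kcal/mol with the 4-pyridyl member as the lower.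

Going from electronic energy to free energy, the barrier of the trifluoromethyl member moves by -3.2 kcal/mol, that of the 4-pyridyl member by -3.3 kcal/mol; taken as the 4-pyridyl member's barrier less the trifluoromethyl member's, the gap is -4.8 kcal/mol in electronic energy and -4.9 kcal/mol in free energy, a move of 0.1 kcal/mol.

Taking the counted pairs of the class together, 196 pairs of 106 reactions, a gap moves by 0.3 kcal/mol in the median where a barrier moves by 3.1 kcal/mol (sizes alone), and by 0.7 kcal/mol or less in eight pairs of ten; counted over the 151 pairs whose gap is called in electronic energy: the same order in free energy in 142, the other order in none, too close to call in 9; the count takes in this pair too.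

If a further pair of this class is in question, carry the gap over from electronic energy to free energy unchanged and allow 0.7 kcal/mol, which covers eight cases of ten; the barriers themselves move at least twice as far: 3.1 kcal/mol in the median against 0.3 kcal/mol; what is counted is what the change of the kind of energy does to a pair's gap, not the error of the harmonic treatment.

Worked on this pair: a move of 0.1 kcal/mol, within the allowance of 0.7 kcal/mol; and the order stands: the lower barrier is the 4-pyridyl member's in electronic energy and in free energy.

How often such an estimate holds was counted on some computed cases of the class; for further cases it may hold less often.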